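`C[C:7](=[CH2:5])[CH-:1][N+:8](Cc1ccccc1)=[CH2:4]>>C[C:7]1=[CH:1][N:8](Cc2ccccc2)[CH2:4][CH2:5]1`

`C[C:7](=[CH2:5])[CH-:1][N+:8](c1ccc(C#N)cc1)=[CH2:4]>>C[C:7]1=[CH:1][N:8](c2ccc(C#N)cc2)[CH2:4][CH2:5]1`

As drawn, from left to right, either reaction is a 1,5-electrocyclisation of a C-vinyl azomethine ylide.

The benzyl member and the 4-cyanophenyl member share one chain of five atoms, running C5, C7, C1, N8, C4. C5 is a methylene end, double-bonded to C7, and C7 also carries a methyl group. C1 is a carbon with one hydrogen and the formal negative charge, and it links C7 to N8. N8 bears the formal positive charge and is double-bonded to C4, the other methylene end. In both reactions the two methylene ends join: C4-C5 forms. C7-C5 drops to a single bond, N8-C4 drops to a single bond, and C1-C7 rises to a double bond. The one change between the reactions is the group on N8. The benzyl member has a methylene linking a phenyl ring to N8; the 4-cyanophenyl member has its benzene ring directly on N8, with the cyano group on the ring carbon opposite. N8 keeps its three neighbours, and it stands next to C4, one end of the new bond. Each product is a dihydropyrrole, a five-membered ring of N8, C4, C5, C7 and C1, with its group still on N8.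

No lower barrier is named where the two lie within 1.0 kcal/mol; for either member a barrier is the height above the reactant at its lowest located minimum; the level B3LYP-D3(BJ)/def2-SVP and the gas phase apply to every barrier here; both kinds of energy rest on the geometries computed at B3LYP-D3(BJ)/def2-SVP, and the harmonic frequencies are computed there too; zero-point-corrected means that the zero-point energy of the harmonic vibrations is added to the electronic energy.

The benzyl member comes to a barrier of 9.9 kcal/mol in electronic energy, the 4-cyanophenyl member to one of 7.4 kcal/mol, a gap of 2.5 kcal/mol with the 4-cyanophenyl member as the lower.

The benzyl member's barrier stands at 9.7 kcal/mol and the 4-cyanophenyl member's at 7.3 kcal/mol in the zero-point-corrected energy; between the two lies a gap of 2.4 kcal/mol, the 4-cyanophenyl member being the lower.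

The benzyl member's barrier moves by -0.2 kcal/mol from electronic energy to the zero-point-corrected energy, the 4-cyanophenyl member's by -0.1 kcal/mol: the gap (the 4-cyanophenyl member's barrier less the benzyl member's) goes from -2.5 kcal/mol to -2.4 kcal/mol and so moves by 0.1 kcal/mol.

For the 123 pairs counted in this class, which 79 reactions make up, the sizes of the moves have these medians: 0.2 kcal/mol for a barrier, 0.1 kcal/mol for a gap; for eight of ten gaps the move is 0.3 kcal/mol or less; 61 of the pairs have a gap that is called in electronic energy: in the zero-point-corrected energy the order is kept in 61 of these, turned round in none and too close to call in none; the count takes in this pair too.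

Should a further pair of this class come up, the gap in electronic energy carries over to the zero-point-corrected energy as it is, within 0.3 kcal/mol in eight cases of ten; a barrier by itself moves by 0.2 kcal/mol in the median, at least twice as far as a gap (0.1 kcal/mol); these numbers leave aside how near the harmonic treatment comes to the truth.

For this pair the gap's move is 0.1 kcal/mol: within the 0.3 kcal/mol that covers eight cases of ten; the pair's order holds: the 4-cyanophenyl member has the lower barrier in electronic energy and in the zero-point-corrected energy.

How often such an estimate holds was counted on some computed cases of the class; for further cases it may hold less often.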